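The step is drawn as `c1ccc([C:3]#[N+:4][N-:8][C:2](c2cccnc2)=[CH2:6])cc1>>c1ccc([C:3]2=[N:4][N:8]=[C:2](c3cccnc3)[CH2:6]2)cc1`, with a phenyl group on C3, a pyridine ring on C2 and two hydrogen atoms on the terminal carbon C6. As drawn, from left to right, this step is a 1,5-electrocyclisation of an N-vinyl nitrile imine. The pyridine ring is joined to C2 through a carbon that has one further ring carbon between it and the ring nitrogen. In the reactant, the atoms that take part form an open chain of five: C3 is triply bonded to N4, N4 is singly bonded to N8, N8 is singly bonded to C2, and C2 is doubly bonded to C6. Formal charges stand on two adjacent atoms, plus on N4 and minus on N8, and the molecule as a whole is neutral. C3 has two neighbours here, N4 and a carbon of the phenyl group. The product carries no formal charge and holds a five-membered ring with two adjacent nitrogen atoms. The two ends of the chain are joined: C3-C6 forms, and no connection between two atoms is lost. C2-C6 drops to a single bond. N8-C2 rises to a double bond. C3-N4 is a triple bond on the reactant side and a double bond on the product side. C3 now has three neighbours, and C6 is a ring methylene group bonded to C2 and C3, the one ring atom that bears hydrogen. A reaction energy is the difference between the reactant and the product, each at its lowest located minimum; both levels are run on one set of geometries, from B3LYP-D3(BJ)/def2-SVP; all energies are electronic energies in the gas phase. This step's reaction energy is -40.0 kcal/mol at B3LYP/def2-SVP and -41.9 kcal/mol at B3LYP-D3(BJ)/def2-SVP; that is a shift of -1.9 kcal/mol. Over 133 counted steps of this class, the shift has a median of -1.5 kcal/mol, eight of ten from -2.1 kcal/mol to -0.7 kcal/mol; among those counted, this step lies inside that span. For a further step in this class, take 1.5 kcal/mol off the value at B3LYP/def2-SVP, and the result estimates its reaction energy at B3LYP-D3(BJ)/def2-SVP; the margin is 0.8 kcal/mol, as far as that span reaches from the median; the margin tells how well the one level can stand in for the other in this class, not how accurate either is. This step by the rule: -40.0 kcal/mol less 1.5 kcal/mol comes to -41.5 kcal/mol; the value computed at B3LYP-D3(BJ)/def2-SVP is -41.9 kcal/mol, a gap of 0.4 kcal/mol, inside the margin. With the geometries unchanged, a better level, ωB97M-V/def2-TZVP, gives this step a reaction energy of -52.4 kcal/mol.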